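What exactly changes between the two sides of this step? Start with what the drawing puts on the reacting atoms in `CC(C)C[C@@H:8]([C:1](C)=[O:7])[SiH3:6]>>CC(C)C/[CH:8]=[C:1](\C)[O:7][SiH3:6]`: C8 is a stereocentre bearing a silyl group, a hydrogen, an isobutyl group and the carbonyl carbon C1, and C1 bears a methyl group and the carbonyl oxygen O7. As drawn, from left to right, this step is a 1,3-shift of a silyl group from carbon to oxygen. The molecule on the left is a ketone with silicon on the carbon next to the carbonyl group. The molecule on the right is a silyl enol ether. Si6 passes from C8 to O7: the Si6-C8 bond breaks, and the Si6-O7 bond is new on the product side. C8-C1 rises to a double bond, and C1-O7 drops to a single bond. On the product side, C8 is an alkene carbon bearing the hydrogen and the isobutyl group, and its stereocentre is gone. O7, a terminal oxygen on the left, is a bridge between C1 and Si6 on the right. One set of geometries, optimised at B3LYP-D3(BJ)/def2-SVP, serves both levels; reaction energies are differences between the reactant and the product, each at its lowest located minimum; electronic energies in the gas phase are used throughout. From M06-2X/def2-TZVP to ωB97M-V/def2-TZVP this step's reaction energy goes from -11.7 kcal/mol to -8.4 kcal/mol: a shift of +3.3 kcal/mol. In this class, with 203 steps counted, the shift has its median at +2.9 kcal/mol; +2.5 kcal/mol to +3.4 kcal/mol holds eight of ten; this step, one of those counted, lies inside that span. On a further step of the class, the estimate of the reaction energy at ωB97M-V/def2-TZVP is the value at M06-2X/def2-TZVP plus 2.9 kcal/mol, give or take 0.5 kcal/mol, as far as that span reaches from the median; the margin is on the shift between the two levels alone, not on how accurate either level is. This step by the rule: -11.7 kcal/mol plus 2.9 kcal/mol comes to -8.8 kcal/mol; at ωB97M-V/def2-TZVP the calculation gives -8.4 kcal/mol; the two values lie 0.4 kcal/mol apart, inside the margin.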